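`c1ccc([C+]([CH:9]=[CH2:2])[CH:5]=[CH2:6])cc1>>c1ccc(C2=[CH:5][CH2:6][CH2:2][CH+:9]2)cc1`

`c1cc([C+]([CH:9]=[CH2:2])[CH:5]=[CH2:6])co1>>c1cc(C2=[CH:5][CH2:6][CH2:2][CH+:9]2)co1`

As drawn, from left to right, either reaction is a 4 pi electrocyclic ring closure of a pentadienyl cation.

Notes to self. What stays the same in the phenyl member and the 3-furyl member is the cationic core: a central carbon, drawn with the positive charge, carrying two vinyl arms. One arm is the double bond C2-C9, with C2 as its methylene end. The other is the double bond C5-C6, with C6 as its methylene end. The bond changes are also shared. C2-C6 forms between the two methylene ends, C2-C9 drops to a single bond, and C5-C6 drops to a single bond. No bond breaks as drawn. The one group that is changed is the ring on the central carbon: a phenyl group in the phenyl member, and a 3-furyl group in the 3-furyl member, a five-membered ring with one oxygen, attached through a carbon that is not bonded to that oxygen. This group sits on neither end of the new bond. Its carbon is bonded directly to C5 and C9, the atoms next to C6 and C2. Each product is a cyclopentenyl cation with a ring of five carbons, and the phenyl or 3-furyl group stays on the old central carbon. In the product that carbon is drawn double-bonded to C5, and the positive charge is drawn on C9.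

No structure is optimised anew for the other kind of energy: geometries and harmonic frequencies are those of B3LYP-D3(BJ)/def2-SVP; both members' barriers are counted from the reactant at its lowest located minimum; at 1.0 kcal/mol or less a gap counts as too close to call; the numbers compared are barriers at B3LYP-D3(BJ)/def2-SVP in the gas phase; for the free energies every molecule counts as an ideal gas at 1 atm and 298.15 K.

In electronic energy the barrier is 13.9 kcal/mol for the phenyl member and 16.1 kcal/mol for the 3-furyl member: the two lie 2.2 kcal/mol apart, and the phenyl member has the lower barrier.

The barriers in free energy are 13.8 kcal/mol for the phenyl member and 16.0 kcal/mol for the 3-furyl member: the two lie 2.2 kcal/mol apart, and the phenyl member has the lower barrier.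

The barriers move by -0.1 kcal/mol for the phenyl member and by -0.1 kcal/mol for the 3-furyl member between electronic energy and free energy; the gap, the 3-furyl member's barrier less the phenyl member's, stays at +2.2 kcal/mol: unchanged to the tenth.

Among 45 counted pairs that 32 reactions of the class form, a gap moves by 0.2 kcal/mol in the median where a barrier moves by 0.1 kcal/mol (sizes alone), and by 0.7 kcal/mol or less in eight pairs of ten; of the 40 pairs whose gap is called in electronic energy, the order in free energy is the same in 38, the reverse in none and too close to call in 2; the count takes in this pair too.

With a further pair of the class in view, carry the gap over from electronic energy to free energy unchanged and allow 0.7 kcal/mol, which covers eight cases of ten; a single barrier moves no further here than a gap: 0.1 kcal/mol in the median against 0.2 kcal/mol; these numbers leave aside how near the harmonic treatment comes to the truth.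

With 0.0 kcal/mol, the move of this pair's gap lies within the allowance of 0.7 kcal/mol; the phenyl member has the lower barrier in electronic energy and in free energy alike: the order holds.

How often such an estimate holds was counted on some computed cases of the class; for further cases it may hold less often.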